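Student: How close can somebody come to the barrier and the transition-state geometry of this rearrangement from the drawn structures alone?

The forecaster could see the two structures, the bonds that change, and the level and medium asked for. It saw no energy, no length and no bond order. So let us begin where it began, with the reactant `O=[C:3](O)[O:9][C:5]1(O)C(O)[NH:2]1` and the product `O=[C:3](O)[NH:2]C(O)[C:5](O)=[O:9]`. In the reactant O9 links C3 to C5, and C5 is bonded to N2 within a small ring. In the product C3 sits on N2, and the ring is gone. Reading the two drawings against each other, N2-C3 forms, C3-O9 breaks, N2-C5 breaks, and C5-O9 rises to a double bond. The four atoms N2, C5, O9 and C3 are joined one to the next, so the change can run around them.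

Now the reasoning toward the guesses. The forecaster pictured the lone pair of N2 adding to C3 while O9 turned into a carbonyl oxygen on C5. It reasoned that three bonds changing within a cramped cycle of four atoms should be costly. The forecaster thought that the orbital overlap in such a shift would be poor, and that N2 would have limited freedom to reach C3 at a good angle. It expected the hydroxyl groups to steady the developing charges somewhat, and it thought that this would take a little off the cost. For the geometry, the forecaster expected N2-C3 to be partly made and C3-O9 to be stretched but still intact at the top of the path. It reasoned that making and breaking at C3 would be roughly in balance, and that the transition state should therefore lie in the middle of the path.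

Then the calculation, beginning with the geometry. The reacting atoms form a ring of four atoms at the saddle point, which has a single imaginary frequency of 484i cm-1. The optimised structure there shows an N2-C3 distance of 1.66 Å at the transition state, against an N2-C3 distance of 1.39 Å at the product end of the path. The blind forecast of 1.80 Å for N2-C3 at the transition state was 0.14 Å too long, which counts as a hit. The bond from C3 to its old partner starts with a C3-O9 distance of 1.33 Å at the reactant end of the path and reaches a C3-O9 distance of 1.58 Å at the transition state. On this second length, the forecast of 1.85 Å for C3-O9 was 0.27 Å too long. The ring bond goes from an N2-C5 distance of 1.41 Å at the reactant end of the path to an N2-C5 distance of 1.62 Å at the transition state.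

Lengths are one gauge of how far a bond has come; bond orders are another. A word on terms: by bond order is meant the Wiberg bond order in the IAO basis, by charge the IAO charge, at B3LYP-D3(BJ)/def2-SVP. By that gauge, N2-C3 stands at 58% of its change in bond order at the transition state, and C3-O9 stands at 41% of its change in bond order. For the ring bond, N2-C5 stands at 36% of its change in bond order. Averaged, the three forming and breaking bonds have made 45% of their change in bond order on average. Regarding where the top lies, the blind forecast that the transition state would be central holds: the saddle point is central.

What remains is the height, and for that we need a convention: barriers are counted from the minimum at the reactant end of the path; unless something else is named they are given in electronic energy, in the gas phase, at ωB97M-V/def2-TZVP//B3LYP-D3(BJ)/def2-SVP. The end point lies at a -41.9 kcal/mol reaction energy in electronic energy between the minima at the two ends of the path at ωB97M-V/def2-TZVP//B3LYP-D3(BJ)/def2-SVP in the gas phase. For the climb itself, on the geometries optimised at B3LYP-D3(BJ)/def2-SVP, the saddle point's and those of the minima on both sides, the barrier in electronic energy above the minimum at the reactant end of the path in the gas phase comes to 37.4 kcal/mol at B3LYP-D3(BJ)/def2-SVP, 38.1 kcal/mol at M06-2X/def2-TZVP and 35.7 kcal/mol at ωB97M-V/def2-TZVP. Set beside that last value, the blind forecast of 38.0 kcal/mol for the barrier in electronic energy above the minimum at the reactant end of the path at ωB97M-V/def2-TZVP//B3LYP-D3(BJ)/def2-SVP in the gas phase was 2.3 kcal/mol too high.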